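`Cc1cc(=O)c(C(C)(C)O)ccc1CC[C:2](C)=[O:7].[MnH:4]<-1<-2(<-[C-]#[O+])(<-[P](C)(CC[NH:6]2CC[P:1]1(C)C)C)<-[C-]#[O+]`

I start at the metal, with the groups around Mn4. Here is the step: `Cc1cc(=O)c(C(C)(C)O)ccc1CC[C:2](C)=[O:7].[MnH:4]<-1<-2(<-[C-]#[O+])(<-[P](C)(CC[NH:6]2CC[P:1]1(C)C)C)<-[C-]#[O+]>>Cc1cc(=O)c(C(C)(C)O)ccc1CC[C@@H:2](C)[O-:7].[Mn+:4]<-1<-2(<-[C-]#[O+])(<-[P](CC[NH:6]2CC[P:1]1(C)C)(C)C)<-[C-]#[O+]`. At the start Mn4 carries two carbon monoxide ligands and an amine pincer with two dimethylphosphino arms. Arrows in the drawing mark ligands that give both electrons of the bond. The hydride is H4, sitting on Mn4, and on the pincer N6 carries H6. The other partner is a ketone, with C2 as its carbon and O7 as its oxygen. A methyl group sits on C2, and a short chain ties C2 to a tropone ring. The two drawn molecules make up one complex at the start. The step is a hydride transfer from manganese to a carbonyl carbon, which gives an ion pair. As drawn, C2-H4 forms while Mn4-H4 breaks. The structures and energies were taken from a neural network potential, OrbMol v2. The complex was taken as a singlet at all three points.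

The forecaster had the structures, the type of step, the method and a remark on the start, but no number. The forecaster judged H4 to sit on an electron-rich metal, pushed by the phosphine donors and the amine, with the carbonyl ligands as the only acceptors. It reasoned that the small methyl groups on phosphorus left the approach open, and that steric strain would add little. It took C2, carrying only alkyl groups, for a modest electrophile, and judged that this kept the barrier from being very low. It expected H6 to hydrogen-bond to O7 as the hydride left, which would ease the growing negative charge and later hold the alkoxide against the cation. It declined to count on the remote tertiary hydroxyl, though it allowed that this group might reach O7 and help a little. It reasoned that separating charge in the gas phase cost energy and left an empty site on the metal, while the tight ion pair won much of that back. It therefore expected a moderately uphill step, an easy reverse collapse, and a somewhat late saddle point with H4 well along its path.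

I turn to the calculation. What does the top look like? At the top C2-H4 is 1.66 Å. On C2-H4 in the transition structure the forecaster said 1.52 Å, which is 0.14 Å too short. At the top Mn4-H4 is 1.70 Å. On Mn4-H4 in the transition structure the forecaster gave 1.78 Å, which is 0.08 Å too long. The angle Mn4-H4-C2 measures 141° at the top. Now the ketone and its helper. At the top O7-C2 comes to 1.25 Å. O7···H6 is 1.94 Å at the top, and N6-H6 is 1.03 Å at the top. Then the pincer. Mn4-N6 is 2.16 Å at the top, and Mn4-P1 stands at 2.29 Å at the top. No bond lengths are given for the start and the end, as too few were checked. I check the finish next. At the end H4 still bridges to Mn4, though the drawing shows no bond. H6 stays on N6, and at the end it holds O7 in an ion pair, and its own move was not followed.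

And the energies? OrbMol v2 approximates ωB97M-V/def2-TZVPD, and a small network taught at this level on like steps corrected its electronic energies. The electronic energies include no zero-point energy, while a hydrogen moves in this step. Energies are gas-phase electronic energy, counted from the starting form. I land on a barrier that comes to 7.3 kcal/mol. One arrangement and conformer of the partners was followed, and a lower one is not ruled out. The step ends 2.9 kcal/mol above its start. For end minus start the guess stood at 7.0 kcal/mol, 4.1 kcal/mol too high. On the barrier the forecaster gave 13.0 kcal/mol, which is 5.7 kcal/mol too high.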